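`Fc1c(F)c(F)c([C@@H:4]2[CH:6]=[CH:1][CH2:5]2)c(F)c1F>>Fc1c(F)c(F)c(/[CH:4]=[CH:6]/[CH:1]=[CH2:5])c(F)c1F`

`NC(=O)[C@@H:4]1[CH:6]=[CH:1][CH2:5]1>>NC(=O)/[CH:4]=[CH:6]/[CH:1]=[CH2:5]`

Read from left to right, both reactions drawn here are of one class: each is an electrocyclic ring opening of a cyclobutene.

The one difference between the two structures is the group on C4: a pentafluorophenyl group in the pentafluorophenyl member, a carbamoyl group in the carbamoyl member. Each reactant is a cyclobutene with that one substituent on a saturated ring carbon. The ring runs through C4, C6, C1 and C5 and closes by the bond C4-C5; C6-C1 is its double bond, C5 is a methylene carbon, and C4 holds one hydrogen besides the varied group. The pentafluorophenyl group is a six-membered carbon ring with fluorine on five of its atoms, and its sixth atom is the point of attachment. The carbamoyl group is a carbonyl carbon that bears oxygen and an amino nitrogen, and that carbon is the point of attachment.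

In both members C4-C5 breaks, and no new bond forms between atoms that were apart in the reactant. Along the remaining chain, C4-C6 rises to a double bond, C1-C5 rises to a double bond, and C6-C1 drops to a single bond. The varied group stands directly on a reacting atom: C4 is one end of the bond that breaks. Each product is an open chain of the four carbons in the order C4, C6, C1, C5, a diene with a methylene end at C5, the varied group at C4, and a trans double bond between C4 and C6 as drawn. The product of the carbamoyl member is a primary amide.

All barriers here are electronic energies from one level, B3LYP-D3(BJ)/def2-SVP; one set of geometries, from the gas phase, serves both media; both members' barriers are counted from the reactant at its lowest located minimum; two barriers that lie 1.0 kcal/mol or less apart count as too close to call.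

In the gas phase the barrier is 28.2 kcal/mol for the pentafluorophenyl member and 31.7 kcal/mol for the carbamoyl member; the gap is 3.5 kcal/mol, and the lower barrier is the pentafluorophenyl member's.

The pentafluorophenyl member's barrier stands at 28.3 kcal/mol and the carbamoyl member's at 30.8 kcal/mol in a conductor-like polarizable continuum model of acetonitrile, a gap of 2.5 kcal/mol with the pentafluorophenyl member as the lower.

The change from the gas phase to the conductor-like model of acetonitrile moves the pentafluorophenyl member's barrier by +0.1 kcal/mol and the carbamoyl member's by -0.9 kcal/mol; the gap, the carbamoyl member's barrier less the pentafluorophenyl member's, goes from +3.5 kcal/mol to +2.5 kcal/mol: a move of 1.0 kcal/mol.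

For the 177 pairs counted in this class, which 120 reactions make up, a single barrier moves by a median of 0.2 kcal/mol, the gap of a pair by a median of 0.2 kcal/mol, signs left aside; eight of ten gaps stay within 0.4 kcal/mol; of the 110 pairs whose gap is called in the gas phase, the order in the conductor-like model of acetonitrile is the same in 108, the reverse in none and too close to call in 2; the count takes in this pair too.

Should a further pair of this class come up, the estimate of the gap in the conductor-like model of acetonitrile is the gap in the gas phase, to within 0.4 kcal/mol in eight cases of ten; a single barrier moves no further here than a gap: 0.2 kcal/mol in the median against 0.2 kcal/mol; these numbers leave aside how near the continuum model comes to the truth.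

Here the gap moves by 1.0 kcal/mol, which is beyond the allowance of 0.4 kcal/mol; the order of the two holds, with the pentafluorophenyl member the lower in the gas phase as in the conductor-like model of acetonitrile.

How often such an estimate holds was counted on some computed cases of the class; for further cases it may hold less often.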